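Reading the drawing group by group: `COC(=O)C[C:1]#[N+:3][S-:8].C[C:6]#[C:4]C(F)F>>COC(=O)C[c:1]1[n:3][s:8][c:6](C)[c:4]1C(F)F`. In the left partner, C1 carries a methylene, and that methylene is attached to the carbonyl carbon of the methyl ester group. N3 stands between C1 and S8, with the formal positive charge on N3 and the formal negative charge on the terminal S8. In the alkyne, C6 bears a methyl group and C4 a difluoromethyl group. On the right, C1, N3, S8, C6 and C4 make up one five-membered ring, and each group stays on its atom: methylene on C1, difluoromethyl on C4, methyl on C6.

Two bonds form, C1-C4 and S8-C6. C1-N3 and C4-C6 are drawn as triple bonds on the left and are ring bonds on the right. As drawn, from left to right, this step is a 1,3-dipolar cycloaddition of a nitrile sulfide to an alkyne.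

Open questions for later me: how high is the saddle point, how much energy separates the two ends of the path, and how far do those numbers differ from level to level?

The saddle point and the minima on both sides were optimised at B3LYP-D3(BJ)/def2-SVP. Every other level here is a single point on those geometries. For these notes, unless something else is named, an energy here is an electronic energy at B3LYP-D3(BJ)/def2-SVP in the gas phase, and a barrier is counted from the complex of the two partners.

Start with the geometry's own level. The calculation finds a 14.5 kcal/mol barrier in electronic energy above the complex of the two partners at B3LYP-D3(BJ)/def2-SVP in the gas phase. For the product, the computed value is a -74.2 kcal/mol reaction energy in electronic energy between the minima at the two ends of the path at B3LYP-D3(BJ)/def2-SVP in the gas phase.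

Next, a change of basis set: what happens at B3LYP-D3(BJ)/def2-TZVP? This single point yields a 15.0 kcal/mol barrier in electronic energy above the complex of the two partners at B3LYP-D3(BJ)/def2-TZVP//B3LYP-D3(BJ)/def2-SVP in the gas phase. The two ends of the path come out with a -73.3 kcal/mol reaction energy in electronic energy between the minima at the two ends of the path at B3LYP-D3(BJ)/def2-TZVP//B3LYP-D3(BJ)/def2-SVP in the gas phase. In electronic energy in the gas phase, the change from B3LYP-D3(BJ)/def2-SVP to B3LYP-D3(BJ)/def2-TZVP//B3LYP-D3(BJ)/def2-SVP moves the barrier, counted from the complex of the two partners, by 0.5 kcal/mol, which counts as about the same.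

Now the functionals, one after another, each with the basis set of the geometry's own level. What about PBE0-D3(BJ)/def2-SVP? Here the saddle point stands at a 13.7 kcal/mol barrier in electronic energy above the complex of the two partners at PBE0-D3(BJ)/def2-SVP//B3LYP-D3(BJ)/def2-SVP in the gas phase. The product end comes with a -85.1 kcal/mol reaction energy in electronic energy between the minima at the two ends of the path at PBE0-D3(BJ)/def2-SVP//B3LYP-D3(BJ)/def2-SVP in the gas phase. In electronic energy in the gas phase, the change from B3LYP-D3(BJ)/def2-SVP to PBE0-D3(BJ)/def2-SVP//B3LYP-D3(BJ)/def2-SVP moves the barrier, counted from the complex of the two partners, by 0.8 kcal/mol, which counts as about the same.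

The remaining single point on the saddle point yields a 17.5 kcal/mol barrier in electronic energy above the complex of the two partners at ωB97X-D/def2-SVP//B3LYP-D3(BJ)/def2-SVP in the gas phase. For the whole step, the calculation has a -81.1 kcal/mol reaction energy in electronic energy between the minima at the two ends of the path at ωB97X-D/def2-SVP//B3LYP-D3(BJ)/def2-SVP in the gas phase. In electronic energy in the gas phase, the change from B3LYP-D3(BJ)/def2-SVP to ωB97X-D/def2-SVP//B3LYP-D3(BJ)/def2-SVP raises the barrier, counted from the complex of the two partners, by 3.0 kcal/mol.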